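The forecaster's first thought on seeing the structures was a question: which ends of the two molecules should meet? The step as drawn is `CC(C)/[CH:4]=[S+:9]/[O-:7].CN(C)C(=O)[CH:8]=[CH2:1]>>CC(C)[C@@H:4]1[S:9][O:7][CH2:1][C@@H:8]1C(=O)N(C)C`. The step drawn here, read from left to right, is a 1,3-dipolar cycloaddition of a sulfine (a thiocarbonyl oxide) to an alkene. Partner A is `CC(C)/[CH:4]=[S+:9]/[O-:7]`, which bears C4, O7 and S9, and partner B is `[CH2:1]=[CH:8]C(=O)N(C)C`, which bears C1 and C8.

What can be read off the drawing? C4 bears the isopropyl group and is joined to S9, which carries O7. C8 bears the dimethylamide group, and C1 is the methylene end of the alkene. Two bonds form, C4-C8 and O7-C1, and a ring of five atoms closes in the product. C4-S9 drops to a single bond, and so does C8-C1.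

The forecaster pictured partner A as a three-atom unit with C4 and O7 as its two ends. It reasoned that O7 would be the nucleophilic end because of its negative charge. The forecaster reasoned that the amide carbonyl would make C1 the electrophilic site. O7-C1 should therefore be the shorter of the two forming bonds at the transition state. C4-C8 should stay long because it would link two substituted carbons and have the weaker orbital match.

The barrier came next. The forecaster judged that the dimethylamide group would activate the alkene only in moderation. Partner A should be a fairly stable dipole, and its isopropyl group and the endo approach should add some cost. The forecaster assumed a further entropic cost in bringing two molecules together, and it expected the barrier to gather all of these. The forecaster concluded that both forming bonds would still be stretched at the transition state. It pictured only partial distortion of both partners, and it judged the transition state to be central.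

What has to be known now? Is there an intermediate between the two sides? The path runs in one stage.

Then the geometry of the saddle point: how long are the forming bonds? The optimised structure has C4-C8 at 2.35 Å at the transition state. The forecast of 2.35 Å for C4-C8 came out exactly right, which counts as a hit. The finished ring has C4-C8 at 1.56 Å at the product end of the path.

What of the bond to oxygen? The saddle point has O7-C1 at 1.93 Å at the transition state. The forecast of 2.15 Å for O7-C1 came out 0.22 Å too long. In the finished ring stands O7-C1 at 1.41 Å at the product end of the path.

Lengths alone leave open how much bonding each distance carries, so a second measure is needed. By bond order is meant the Wiberg bond order in the IAO basis, by charge the IAO charge, at B3LYP-D3(BJ)/def2-SVP. The saddle point shows C4-C8 with a bond order of 0.32 at the transition state and O7-C1 with a bond order of 0.45. The same structure also holds C4-S9 with a bond order of 1.37, C8-C1 with a bond order of 1.42 and S9-O7 with a bond order of 1.10. Counted as progress, C4-C8 has made 32% of its change in bond order, and O7-C1 has made 45% of its change in bond order. On average the two forming bonds stand at 39% of their change in bond order. Where on the path does this put the saddle point? The blind forecast that the transition state would be central does not hold: the saddle point is early.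

A further check is where the charge sits, atom by atom. The oxygen end shows -0.79 e on O7 at the reactant end of the path and then -0.65 e on O7 at the transition state. The methylene end shows -0.21 e on C1 at the reactant end of the path and then -0.14 e on C1 at the transition state. The sulfine carbon shows -0.38 e on C4 at the reactant end of the path and then -0.27 e on C4 at the transition state. The carbon with the amide group shows -0.21 e on C8 at the reactant end of the path and then -0.26 e on C8 at the transition state.

What does all this cost? Energies are given in free energy (low modes after Grimme, 1 M) at ωB97M-V/def2-TZVP//B3LYP-D3(BJ)/def2-SVP in the gas phase, unless something else is named, and a barrier is counted from the separated molecules. How far apart do the two sides of the step lie? Between them stands a -16.5 kcal/mol reaction energy in free energy (low modes after Grimme, 1 M) between the separate, relaxed molecules of the two sides at ωB97M-V/def2-TZVP//B3LYP-D3(BJ)/def2-SVP in the gas phase.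

The bare electronic climb deserves a look of its own, and the calculation gives a barrier of 2.6 kcal/mol in electronic energy above the separated molecules at B3LYP-D3(BJ)/def2-SVP in the gas phase. Each partner pays to reach its saddle-point shape: the electronic distortion energy of partner A at B3LYP-D3(BJ)/def2-SVP in the gas phase, 13.3 kcal/mol, is larger than that of partner B, 8.7 kcal/mol. Against that stands an electronic interaction energy of -19.5 kcal/mol between the two distorted partners at the transition state at B3LYP-D3(BJ)/def2-SVP in the gas phase.

Does a surrounding medium matter for this electronic climb? Going from the gas phase to the SMD (solvation model based on density) continuum model of acetonitrile at B3LYP-D3(BJ)/def2-SVP, in electronic energy, raises the barrier, counted from the separated molecules, by 2.8 kcal/mol. For the other medium, going from the gas phase to the SMD (solvation model based on density) continuum model of toluene at B3LYP-D3(BJ)/def2-SVP, in electronic energy, raises the barrier, counted from the separated molecules, by 2.2 kcal/mol.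

How high is the free-energy barrier, and how much does the answer depend on the method? The barrier in free energy (low modes after Grimme, 1 M) above the separated molecules in the gas phase, always with the saddle point and the minima on both sides as optimised at B3LYP-D3(BJ)/def2-SVP, comes to 17.2 kcal/mol at B3LYP-D3(BJ)/def2-SVP, 28.7 kcal/mol at M06-2X/def2-TZVP, 26.3 kcal/mol at PBE0-D3(BJ)/def2-TZVP, 22.2 kcal/mol at ωB97X-D/def2-SVP and 29.1 kcal/mol at ωB97M-V/def2-TZVP. The blind forecast of 26.0 kcal/mol for the barrier in free energy (low modes after Grimme, 1 M) above the separated molecules at ωB97M-V/def2-TZVP//B3LYP-D3(BJ)/def2-SVP in the gas phase came out 3.1 kcal/mol too low.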